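The bonds to be made in `[CH:7]#[N+:4][NH-:8].C1C[C:1](=[O:2])C1>>C1C[C:1]2(C1)[NH:8][N:4]=[CH:7][O:2]2` are C7-O2 and N8-C1. The step drawn here, read from left to right, is a 1,3-dipolar cycloaddition of a nitrile imine to a carbonyl group. The nitrile imine `[CH:7]#[N+:4][NH-:8]` is a chain of three heavy atoms: C7 carries one hydrogen and a triple bond to N4, N4 bears the formal positive charge, and N8 bears one hydrogen and the formal negative charge. The ketone `[O:2]=[C:1]1CCC1` is cyclobutanone, with C1 as the carbonyl carbon of a four-membered carbon ring and O2 as its oxygen. The product is `[CH:7]1=[N:4][NH:8][C:1]2(CCC2)[O:2]1`, a spiro compound with no formal charge, in which a five-membered ring of C1, N8, N4, C7 and O2 shares C1 with the four-membered ring. C7-N4 drops to a double bond, and O2-C1 drops to a single bond. C1 ends with four single bonds: to O2, to N8 and to its two methylene neighbours. Each barrier stands above the separated molecules; every structure stays as optimised in the gas phase; a solvent model changes the energy alone; barriers are told in electronic energy, at B3LYP-D3(BJ)/def2-SVP. From the gas phase to a conductor-like polarizable continuum model of toluene this step's barrier goes from 7.9 kcal/mol to 9.8 kcal/mol, and the shift is +1.9 kcal/mol. Taking the 54 counted steps of the class together, the median of the shifts is +1.6 kcal/mol, and +1.0 kcal/mol to +2.1 kcal/mol is the span of eight in ten; this step, itself counted, lies within that span. Should a further step of the class come up, the estimate of the barrier in the conductor-like model of toluene is the value in the gas phase plus 1.6 kcal/mol, plus or minus 0.6 kcal/mol, the span's greatest distance from the median; that margin is on the change of medium alone. This step's barrier by the rule is 7.9 kcal/mol plus 1.6 kcal/mol, which is 9.5 kcal/mol; computed in the conductor-like model of toluene, the barrier is 9.8 kcal/mol; the two lie 0.3 kcal/mol apart, inside the margin; had nothing been added, 1.9 kcal/mol would lie between the two.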